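Question: for the cycloaddition `N#C[c:4]1[cH:3][cH:9]o[cH:8]1.N/C(=[O+]\[B-](Cl)(Cl)Cl)[CH:7]=[CH2:5]>>N#C[C:4]1=[CH:3][C@@H:9]2O[C@H:8]1[C@@H:7](/C(N)=[O+]/[B-](Cl)(Cl)Cl)[CH2:5]2`, how does the computed barrier depend on the level of theory when all structures are kept as first optimised?

Answer. Start with the groups on or next to the reacting atoms. In `N#C[c:4]1[cH:3][cH:9]o[cH:8]1` the five-membered ring holds one oxygen, and this oxygen is bonded to both C9 and C8. C4 carries the cyano group and is joined to C8 on one side and to C3 on the other; C3 and C9 carry hydrogen only. In `N/C(=[O+]\[B-](Cl)(Cl)Cl)[CH:7]=[CH2:5]` the methylene end is C5. Its neighbour C7 bears the amide carbon, whose oxygen is drawn with a positive formal charge and is bonded to a boron atom with three chlorines and a negative formal charge.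

The product `N#C[C:4]1=[CH:3][C@@H:9]2O[C@H:8]1[C@@H:7](/C(N)=[O+]/[B-](Cl)(Cl)Cl)[CH2:5]2` tells which bonds change. C9-C5 forms and C8-C7 forms. C9-C3 drops to a single bond, C4-C8 drops to a single bond, C5-C7 drops to a single bond, and C3-C4 rises to a double bond. The cyano group ends up on the remaining double bond, beside C8, and the oxygen bridges C9 and C8. At the saddle point the reacting atoms form a ring of six atoms; its shape is exo, with the amide carbonyl group s-cis to the C5-C7 double bond, and with boron anti. The saddle point and the minima on both sides were optimised at B3LYP-D3(BJ)/def2-SVP in the gas phase; every other level is a single point on those structures.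

Two things are open. What does going to each of the other levels do to the barrier? How high is the barrier at each of them?

A convention comes before any energy: energies are given in electronic energy at B3LYP-D3(BJ)/def2-SVP in the gas phase, unless something else is named, and a barrier is counted from the separated molecules.

The shifts come next, with the levels taken by name. Set against B3LYP-D3(BJ)/def2-SVP, B3LYP-D3(BJ)/def2-TZVP//B3LYP-D3(BJ)/def2-SVP raises the barrier, counted from the separated molecules, by 5.0 kcal/mol, both in electronic energy in the gas phase. Set against B3LYP-D3(BJ)/def2-SVP, PBE0-D3(BJ)/def2-TZVP//B3LYP-D3(BJ)/def2-SVP moves the barrier, counted from the separated molecules, by 0.3 kcal/mol, which counts as about the same, both in electronic energy in the gas phase. Set against B3LYP-D3(BJ)/def2-SVP, ωB97X-D/def2-SVP//B3LYP-D3(BJ)/def2-SVP raises the barrier, counted from the separated molecules, by 2.8 kcal/mol, both in electronic energy in the gas phase. Set against B3LYP-D3(BJ)/def2-SVP, ωB97X-D/6-311+G(d,p)//B3LYP-D3(BJ)/def2-SVP raises the barrier, counted from the separated molecules, by 5.0 kcal/mol, both in electronic energy in the gas phase.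

Now the barriers themselves. The geometry's own level yields a barrier of 9.4 kcal/mol in electronic energy above the separated molecules at B3LYP-D3(BJ)/def2-SVP in the gas phase. The single point that comes next has a barrier of 14.3 kcal/mol in electronic energy above the separated molecules at B3LYP-D3(BJ)/def2-TZVP//B3LYP-D3(BJ)/def2-SVP in the gas phase. Then comes a barrier of 9.7 kcal/mol in electronic energy above the separated molecules at PBE0-D3(BJ)/def2-TZVP//B3LYP-D3(BJ)/def2-SVP in the gas phase. The calculation then finds a barrier of 12.2 kcal/mol in electronic energy above the separated molecules at ωB97X-D/def2-SVP//B3LYP-D3(BJ)/def2-SVP in the gas phase. The remaining single point has a barrier of 14.4 kcal/mol in electronic energy above the separated molecules at ωB97X-D/6-311+G(d,p)//B3LYP-D3(BJ)/def2-SVP in the gas phase.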